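`CO[C:7]1=[CH:1][CH:9]=[CH:6][C@@H:2]1[SiH3:5]>>CO[C@@:7]1([SiH3:5])[CH:1]=[CH:9][CH:6]=[CH:2]1`

`C[Si](C)(C)C[C:7]1=[CH:1][CH:9]=[CH:6][C@H:2]1[SiH3:5]>>C[Si](C)(C)C[C@:7]1([SiH3:5])[CH:1]=[CH:9][CH:6]=[CH:2]1`

As drawn, from left to right, either reaction is a [1,5]-sigmatropic shift of a silyl group around a cyclopentadiene ring.

The single change between the two structures is the group on C7: the methoxy member has a methoxy group there, its oxygen attached straight to the ring, and the (trimethylsilyl)methyl member has a methylene carbon there, which in turn carries a trimethylsilyl group. Each starting material is a cyclopentadiene, a five-membered carbon ring with a silyl group on its one saturated carbon. That carbon is C2, which also holds a hydrogen, and the silyl silicon is Si5. In both reactions the Si5-C2 bond breaks and the new Si5-C7 bond forms, on the neighbouring ring carbon. Around the ring, C7-C1 drops to a single bond, C9-C6 drops to a single bond, C1-C9 rises to a double bond and C2-C6 rises to a double bond. The changed group therefore sits directly on C7, the atom that gains a bond, and next to C2, the atom that loses one. Each product is again a cyclopentadiene. Its saturated ring carbon is now C7, which holds Si5 and the changed group, while C2 keeps its hydrogen.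

The level B3LYP-D3(BJ)/def2-SVP and the gas phase hold for every barrier here; a gap is called only where it is larger than 1.0 kcal/mol; no structure is optimised anew for the other kind of energy: geometries and harmonic frequencies are those of B3LYP-D3(BJ)/def2-SVP; for either member a barrier is the height above the reactant at its lowest located minimum; 298.15 K and 1 atm, ideal gas, are the conditions of the free energies.

In electronic energy the calculation gives 20.9 kcal/mol for the methoxy member and 14.9 kcal/mol for the (trimethylsilyl)methyl member; the (trimethylsilyl)methyl member's is the lower by 6.0 kcal/mol.

The methoxy member comes to a barrier of 21.2 kcal/mol in free energy, the (trimethylsilyl)methyl member to one of 15.5 kcal/mol, a gap of 5.7 kcal/mol with the (trimethylsilyl)methyl member as the lower.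

The change from electronic energy to free energy moves the methoxy member's barrier by +0.3 kcal/mol and the (trimethylsilyl)methyl member's by +0.6 kcal/mol: the gap (the (trimethylsilyl)methyl member's barrier less the methoxy member's) goes from -6.0 kcal/mol to -5.7 kcal/mol and so moves by 0.3 kcal/mol.

With 132 pairs of 107 reactions of this class counted, a single barrier moves by a median of 0.5 kcal/mol, the gap of a pair by a median of 0.3 kcal/mol, signs left aside; eight of ten gaps keep within 0.6 kcal/mol; among the 98 pairs with a called gap in electronic energy the order is the same in free energy for 93, the other way round for none and too close to call for 5; the count holds this pair too.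

For a further pair of this class, what the gap is in electronic energy serves as the estimate in free energy, and 0.6 kcal/mol is what eight of ten keep within; a barrier by itself moves by 0.5 kcal/mol in the median, more than a gap (0.3 kcal/mol) but less than twice as far; these numbers leave aside how near the harmonic treatment comes to the truth.

Here the gap moves by 0.3 kcal/mol and so lies within the 0.6 kcal/mol that eight of ten keep; the (trimethylsilyl)methyl member has the lower barrier in electronic energy and in free energy alike: the order holds.

How often such an estimate holds was counted on some computed cases of the class; for further cases it may hold less often.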